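`CC(C)(C)[C:1]#[N+:2][N-:4]C.NC(=O)[CH:3]=[CH2:5]`

Let us take this one slowly, structure by structure. On the left we have a chain of three atoms. C1 carries a tert-butyl group and is joined to N2 by a triple bond; N2 bears the formal plus charge; N4, next to it, bears the formal minus charge and a methyl group. The partner is an alkene: C3 carries the primary amide group, and C5 is the methylene end of the double bond. Here is the step as drawn: `CC(C)(C)[C:1]#[N+:2][N-:4]C.NC(=O)[CH:3]=[CH2:5]>>CC(C)(C)[C:1]1=[N:2][N:4](C)[CH2:5][C@H:3]1C(N)=O`. As drawn, from left to right, this step is a 1,3-dipolar cycloaddition of a nitrile imine to an alkene.

Reading the right-hand side, we see that two bonds form, C1-C3 and N4-C5, so C1, N2, N4, C5 and C3 make up a five-membered ring. In that ring, C5 stands between N4 and C3, and C1 between N2 and C3. C3-C5 drops to a single bond. C1-N2 is drawn as a triple bond on the left and as a double bond on the right. The methyl group stays on N4, the tert-butyl group on C1 and the amide group on C3.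

Now we fix our terms for the board. The level is B3LYP-D3(BJ)/def2-SVP in the gas phase, the energies are given in electronic energy and a barrier is counted from the complex of the two partners, unless something else is named. By bond order is meant the Wiberg bond order in the IAO basis, by charge the IAO charge.

We keep our eyes on the two new bonds, C1-C3 and N4-C5. Once 1% of the stretch of the path in which the bonds change lies behind, the electronic energy at B3LYP-D3(BJ)/def2-SVP in the gas phase has come to 3.0 kcal/mol above the complex of the two partners; C1-C3 measures 2.74 Å (bond order 0.05), N4-C5 measures 2.74 Å (0.07).

Where on the path does the transition state lie? The transition state comes at 38% of the stretch of the path in which the bonds change. Judged by how far the bond changes have come at the transition state, 24% on average (under 40% early, over 60% late), the transition state is early; the per cent of the stretch says where it lies on the way, which is another measure. The calculation has the carbonyl group on C3 s-trans there, its oxygen on the side of its bond to C3 away from C3-C5.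

How high is that saddle point? The calculation gives a barrier of 6.8 kcal/mol in electronic energy above the complex of the two partners at B3LYP-D3(BJ)/def2-SVP in the gas phase. Right beside it we write a barrier of 8.1 kcal/mol in electronic energy above the complex of the two partners at ωB97M-V/def2-TZVP//B3LYP-D3(BJ)/def2-SVP in the gas phase.

Do C1-C3 and N4-C5 change one after the other, or together? Along the path N4-C5 and C1-C3 change together. The path runs in one stage.

And how do the two new bonds stand against each other at the transition state? At the transition state, N4-C5 and C1-C3 are about equally far along. Along the stretch, C1-C3 is half changed at 58% of the stretch of the path in which the bonds change, and N4-C5 is half changed at 56% of that stretch.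

We return to C1-C3 and N4-C5 once more. Once 99% of the stretch of the path in which the bonds change lies behind, the electronic energy at B3LYP-D3(BJ)/def2-SVP in the gas phase has come to 43.5 kcal/mol below the complex of the two partners; C1-C3 measures 1.67 Å (bond order 0.91), N4-C5 measures 1.57 Å (0.93). From the point at 99% of that stretch the energy has 12.2 kcal/mol yet to fall to the minimum at the product end of the path. The whole step carries a reaction energy of -55.7 kcal/mol in electronic energy between the minima at the two ends of the path at B3LYP-D3(BJ)/def2-SVP in the gas phase.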